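`CC(=O)OCC[C@@:6]1([O:5]C)[N:1]=[N:4]1`

How high is the barrier of this step, and how far does the quoted value depend on what is counted?

The bonds to be broken are C6-N1 and C6-N4 in `CC(=O)OCC[C@@:6]1([O:5]C)[N:1]=[N:4]1>>CC(=O)OCC[C:6][O:5]C.[N:1]#[N:4]`, and no bond forms. The reactant holds a three-membered ring of one carbon and two nitrogens. N1-N4 is drawn double in that ring and triple in the dinitrogen that leaves. C6 carries the methoxy group through O5 and a chain of two methylene groups that ends at the acetate ester; both stay on it, so C6 is left with two neighbours. The step drawn here, read from left to right, is a loss of dinitrogen from a diazirine to a carbene.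

The structures leave three matters open. How high does the saddle point stand above the reactant? How does that height vary from one kind of energy to the next, and from one level to the next? Where does the path end against its start?

For the energies, the level is ωB97M-V/def2-TZVP//B3LYP-D3(BJ)/def2-SVP in the gas phase and the energies are given in electronic energy, unless something else is named; a barrier is counted from the reactant at its lowest located minimum. On that footing the step has a barrier of 29.4 kcal/mol in electronic energy above the reactant at its lowest located minimum at ωB97M-V/def2-TZVP//B3LYP-D3(BJ)/def2-SVP in the gas phase.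

The kinds of energy now come one by one, all for this one saddle point. The step next carries a barrier of 27.6 kcal/mol in electronic energy with zero-point energy above the reactant at its lowest located minimum at ωB97M-V/def2-TZVP//B3LYP-D3(BJ)/def2-SVP in the gas phase. Enthalpy gives a barrier of 27.8 kcal/mol in enthalpy above the reactant at its lowest located minimum at ωB97M-V/def2-TZVP//B3LYP-D3(BJ)/def2-SVP in the gas phase. Free energy gives a barrier of 27.6 kcal/mol in free energy (harmonic, 1 atm) above the reactant at its lowest located minimum at ωB97M-V/def2-TZVP//B3LYP-D3(BJ)/def2-SVP in the gas phase. In the treatment of low modes after Grimme, each vibration's entropy lies between that of a harmonic oscillator and that of a free rotor, the softer vibrations coming closer to the rotor, while zero-point energy and enthalpy stay harmonic. That treatment gives a barrier of 27.5 kcal/mol in free energy (low modes after Grimme, 1 atm) above the reactant at its lowest located minimum at ωB97M-V/def2-TZVP//B3LYP-D3(BJ)/def2-SVP in the gas phase. The standard state is the last thing to change. The harmonic treatment then has a barrier of 27.6 kcal/mol in free energy (harmonic, 1 M) above the reactant at its lowest located minimum at ωB97M-V/def2-TZVP//B3LYP-D3(BJ)/def2-SVP in the gas phase. The treatment of low modes then has a barrier of 27.5 kcal/mol in free energy (low modes after Grimme, 1 M) above the reactant at its lowest located minimum at ωB97M-V/def2-TZVP//B3LYP-D3(BJ)/def2-SVP in the gas phase.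

Now the geometries stay as they are and only the method changes. With the saddle point and the minima on both sides kept as optimised at B3LYP-D3(BJ)/def2-SVP, the barrier in electronic energy above the reactant at its lowest located minimum in the gas phase comes to 28.4 kcal/mol at B3LYP-D3(BJ)/def2-SVP, 25.4 kcal/mol at B3LYP/6-31G(d), 33.4 kcal/mol at M06-2X/6-31G(d), 29.6 kcal/mol at PBE0-D3(BJ)/def2-TZVP and 29.4 kcal/mol at ωB97M-V/def2-TZVP. Each level can also be set against the one that supplied the geometries. Going from B3LYP-D3(BJ)/def2-SVP to B3LYP/6-31G(d)//B3LYP-D3(BJ)/def2-SVP, in electronic energy in the gas phase, lowers the barrier, counted from the reactant at its lowest located minimum, by 3.0 kcal/mol. Next, going from B3LYP-D3(BJ)/def2-SVP to M06-2X/6-31G(d)//B3LYP-D3(BJ)/def2-SVP, in electronic energy in the gas phase, raises the barrier, counted from the reactant at its lowest located minimum, by 5.0 kcal/mol. Finally, going from B3LYP-D3(BJ)/def2-SVP to PBE0-D3(BJ)/def2-TZVP//B3LYP-D3(BJ)/def2-SVP, in electronic energy in the gas phase, raises the barrier, counted from the reactant at its lowest located minimum, by 1.2 kcal/mol.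

The step leads to the carbene `CO[C]CCOC(C)=O` and dinitrogen `N#N`. The path has a reaction energy of 3.0 kcal/mol in electronic energy between the minima at the two ends of the path at B3LYP-D3(BJ)/def2-SVP in the gas phase. It also has a reaction energy of -2.4 kcal/mol in electronic energy between the minima at the two ends of the path at ωB97M-V/def2-TZVP//B3LYP-D3(BJ)/def2-SVP in the gas phase.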